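`C[Si](C)(C)[C-:7]([CH:4]=[CH2:5])[N+:1](C)=[CH2:9]>>C[Si](C)(C)[C:7]1=[CH:4][CH2:5][CH2:9][N:1]1C`

`C[N+:1]([C-:7](c1ccccc1)[CH:4]=[CH2:5])=[CH2:9]>>C[N:1]1[C:7](c2ccccc2)=[CH:4][CH2:5][CH2:9]1`

Each of the two reactions drawn here, read from left to right, is a 1,5-electrocyclisation of a C-vinyl azomethine ylide.

What stays the same in the trimethylsilyl member and the phenyl member: an open chain of five atoms, C5, C4, C7, N1, C9. C5 is the terminal methylene of a vinyl group whose inner carbon, C4, is bonded to C7. C7 carries the formal negative charge and is bonded to N1. N1 carries the formal positive charge and a methyl group, and is double-bonded to the methylene carbon C9. The chain ends meet: C9-C5 forms, the one new bond as drawn, and nothing breaks outright. C7-C4 rises to a double bond, C4-C5 drops to a single bond and N1-C9 drops to a single bond, and both formal charges are gone in the product. The one group that is changed stands on C7: the trimethylsilyl group, bonded through silicon, in the trimethylsilyl member, and the phenyl group, bonded through a ring carbon, in the phenyl member. C7 is no end of the new bond: C4 stands between it and C5, N1 between it and C9. Each product is a five-membered ring of N1, C7, C4, C5 and C9, with a methyl group on N1, a double bond between C7 and C4, and the changed group on C7.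

No structure is optimised anew for either level: the geometries are those of B3LYP-D3(BJ)/def2-SVP; either member's barrier starts from the reactant at its lowest located minimum; the barriers are told in electronic energy, in the gas phase; no lower barrier is named where the two lie within 1.0 kcal/mol.

At B3LYP-D3(BJ)/def2-SVP one finds a barrier of 9.2 kcal/mol for the trimethylsilyl member and of 10.5 kcal/mol for the phenyl member, a gap of 1.3 kcal/mol with the trimethylsilyl member as the lower.

The trimethylsilyl member's barrier stands at 8.5 kcal/mol and the phenyl member's at 8.8 kcal/mol at ωB97M-V/def2-TZVP: 0.3 kcal/mol apart, and so too close to call.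

With the change of level the trimethylsilyl member's barrier moves by -0.7 kcal/mol and the phenyl member's by -1.7 kcal/mol; taken as the phenyl member's barrier less the trimethylsilyl member's, the gap is +1.3 kcal/mol at B3LYP-D3(BJ)/def2-SVP and +0.3 kcal/mol at ωB97M-V/def2-TZVP, a move of 1.0 kcal/mol.

Across 123 counted pairs of 79 reactions in this class, the median size of a barrier's move is 0.8 kcal/mol, that of a gap's move 0.3 kcal/mol; 1.1 kcal/mol or less holds for eight of ten gaps; where the gap is called at B3LYP-D3(BJ)/def2-SVP, in 61 pairs, the order holds at ωB97M-V/def2-TZVP in 50, turns in none and is too close to call in 11; the count holds this pair too.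

Where a further pair of the class comes in, take the gap at B3LYP-D3(BJ)/def2-SVP as the estimate of the gap at ωB97M-V/def2-TZVP, usually to within 1.1 kcal/mol; a single barrier is another matter: its median move, 0.8 kcal/mol, is at least twice the gap's, 0.3 kcal/mol; the 1.1 kcal/mol comes from the spread of the gaps' moves and holds nothing of the error of either level.

With 1.0 kcal/mol, the move of this pair's gap lies within the 1.1 kcal/mol that eight of ten keep; the order of the two is called at B3LYP-D3(BJ)/def2-SVP and too close to call at ωB97M-V/def2-TZVP.

How often such an estimate holds was counted on some computed cases of the class; for further cases it may hold less often.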